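When people quote "the barrier" of this step, what exactly does that number stand for?

Look at the drawing, `Br[C:4]([CH:1]=[CH2:3])=[CH2:7].CC(=O)OC[CH:5]=[O:8]>>CC(=O)OC[C@H:5]1[CH2:3][CH:1]=[C:4](Br)[CH2:7][O:8]1`. Bromine sits on C4, in the middle of the diene, and C3 and C7 are the diene's two methylene ends. C5 is the aldehyde carbon, double-bonded to O8, and it carries the acetoxymethyl group. C3-C5 forms and C7-O8 forms. C5-O8 drops to a single bond, C3-C1 drops to a single bond, C4-C7 drops to a single bond, and C1-C4 rises to a double bond. The product holds a ring of six atoms, with the bromine still on C4.

As drawn, from left to right, this step is a hetero-Diels-Alder reaction of a diene with a heterodienophile.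

The transition state on this path is the exo one.

Before any number, think about what one would expect from these structures. The forecaster reasoned that an aldehyde would be a poor partner for a simple diene. It thought that the bromine on C4 would help only mildly, and that the acetoxymethyl group would help a little. The forecaster expected the diene to pay some energy for reaching the shape it needs. All this should put the barrier clearly above that of an all-carbon partner. The forecaster reasoned that trading two pi bonds for two sigma bonds should release energy. It thought that the strong carbonyl pi bond would keep that release below the one of an all-carbon partner.

Now to the calculation. What follows is electronic energy at ωB97M-V/def2-TZVP on geometries from B3LYP-D3(BJ)/def2-SVP in the gas phase, with each barrier counted from the separated molecules, wherever nothing else is named. For this saddle point it gives a barrier of 26.1 kcal/mol at ωB97M-V/def2-TZVP//B3LYP-D3(BJ)/def2-SVP in the gas phase, in electronic energy, above the separated molecules. The blind forecast of 28.0 kcal/mol for the barrier in electronic energy above the separated molecules at ωB97M-V/def2-TZVP//B3LYP-D3(BJ)/def2-SVP in the gas phase proved 1.9 kcal/mol too high, which counts as a hit.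

That is one number, and the next question is where the count starts. The two partners also form a complex at the reactant end of the path, and that minimum is a starting point of its own. That start yields a barrier of 30.3 kcal/mol at ωB97M-V/def2-TZVP//B3LYP-D3(BJ)/def2-SVP in the gas phase, in electronic energy, above the complex of the two partners. The level of the geometries allows the same comparison. Counted from the complex of the two partners the barrier in electronic energy at B3LYP-D3(BJ)/def2-SVP in the gas phase is 6.4 kcal/mol higher than counted from the separated molecules. Keep basis-set superposition in mind: with a double-zeta basis, partners that sit close use each other's basis functions, so the complex and the saddle point both come out a few kcal/mol too low relative to the separated molecules.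

Next, keep the geometries and change only the method. On the geometries optimised at B3LYP-D3(BJ)/def2-SVP, the saddle point's and those of the minima on both sides, the barrier in electronic energy above the separated molecules in the gas phase comes to 19.0 kcal/mol at B3LYP-D3(BJ)/def2-SVP, 26.0 kcal/mol at B3LYP/6-31G(d), 24.1 kcal/mol at B3LYP-D3(BJ)/def2-TZVP and 26.1 kcal/mol at ωB97M-V/def2-TZVP. Each can also be set against the level of the geometries. With B3LYP-D3(BJ)/def2-SVP as the reference, B3LYP/6-31G(d)//B3LYP-D3(BJ)/def2-SVP gives a barrier, counted from the separated molecules, that is 7.0 kcal/mol higher, in electronic energy in the gas phase. Likewise, with B3LYP-D3(BJ)/def2-SVP as the reference, B3LYP-D3(BJ)/def2-TZVP//B3LYP-D3(BJ)/def2-SVP gives a barrier, counted from the separated molecules, that is 5.1 kcal/mol higher, in electronic energy in the gas phase.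

The medium comes after that. Going from the gas phase to a conductor-like polarizable continuum model of toluene at B3LYP-D3(BJ)/def2-SVP, in electronic energy, raises the barrier, counted from the separated molecules, by 1.6 kcal/mol, and going from the gas phase to the SMD (solvation model based on density) continuum model of toluene at B3LYP-D3(BJ)/def2-SVP, in electronic energy, raises the barrier, counted from the separated molecules, by 1.3 kcal/mol. The second medium comes next. Going from the gas phase to a conductor-like polarizable continuum model of acetonitrile at B3LYP-D3(BJ)/def2-SVP, in electronic energy, raises the barrier, counted from the separated molecules, by 3.0 kcal/mol, and going from the gas phase to the SMD (solvation model based on density) continuum model of acetonitrile at B3LYP-D3(BJ)/def2-SVP, in electronic energy, raises the barrier, counted from the separated molecules, by 2.4 kcal/mol.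

Last comes where the step leads. The path shows a -24.7 kcal/mol reaction energy at ωB97M-V/def2-TZVP//B3LYP-D3(BJ)/def2-SVP in the gas phase, in electronic energy, between the minima at the two ends of the path. The optimisation gives a -23.6 kcal/mol reaction energy at B3LYP-D3(BJ)/def2-SVP in the gas phase, in electronic energy, between the minima at the two ends of the path. The two sides give a -28.9 kcal/mol reaction energy at ωB97M-V/def2-TZVP//B3LYP-D3(BJ)/def2-SVP in the gas phase, in electronic energy, between the separate, relaxed molecules of the two sides. The blind forecast of -20.0 kcal/mol for the reaction energy in electronic energy between the separate, relaxed molecules of the two sides at ωB97M-V/def2-TZVP//B3LYP-D3(BJ)/def2-SVP in the gas phase proved 8.9 kcal/mol too high.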